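The reaction as drawn is `C[CH2:7][OH:9].Fc1ccccc1[C:1](C1CC1)=[O:8]>>C[CH:7]=[O:9].Fc1ccccc1[C@@H:1](C1CC1)[OH:8]`. On the left, C7 carries a methyl group, the hydroxyl oxygen O9 and the hydrogen H7, and H9 is bonded to O9. C1 is a carbonyl carbon, double-bonded to O8, and it carries a cyclopropyl group and a benzene ring with a fluorine on the ring position next to the attachment. H7-C7 breaks and H7-C1 forms; O9-H9 breaks and H9-O8 forms. C7-O9 rises to a double bond and C1-O8 drops to a single bond. The step drawn here, read from left to right, is an uncatalysed transfer of two hydrogens from an alcohol to a carbonyl group.

What has to be known before anyone quotes a barrier for this step? Which kind of energy is meant, and from which zero is it counted? A starting convention is needed: the setting, unless another is named: electronic energy, ωB97M-V/def2-TZVP//B3LYP-D3(BJ)/def2-SVP, the gas phase, with a barrier measured from the separated molecules. The calculation gives a barrier of 28.1 kcal/mol at ωB97M-V/def2-TZVP//B3LYP-D3(BJ)/def2-SVP in the gas phase, in electronic energy, above the separated molecules.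

What happens when vibrations enter? Zero-point energy is the correction to test, and it brings a barrier of 24.8 kcal/mol at ωB97M-V/def2-TZVP//B3LYP-D3(BJ)/def2-SVP in the gas phase, in electronic energy with zero-point energy, above the separated molecules. Enthalpy comes next, with a barrier of 24.1 kcal/mol at ωB97M-V/def2-TZVP//B3LYP-D3(BJ)/def2-SVP in the gas phase, in enthalpy, above the separated molecules. And free energy? Here the step has a barrier of 37.6 kcal/mol at ωB97M-V/def2-TZVP//B3LYP-D3(BJ)/def2-SVP in the gas phase, in free energy (harmonic, 1 atm), above the separated molecules.

How are the soft vibrations handled? The treatment of low modes after Grimme places each vibration's entropy between that of a harmonic oscillator and that of a free rotor, nearer the rotor the softer the vibration, and leaves zero-point energy and enthalpy harmonic. With it the step shows a barrier of 38.1 kcal/mol at ωB97M-V/def2-TZVP//B3LYP-D3(BJ)/def2-SVP in the gas phase, in free energy (low modes after Grimme, 1 atm), above the separated molecules.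

Does the standard state count as well? Its change brings a barrier of 35.7 kcal/mol at ωB97M-V/def2-TZVP//B3LYP-D3(BJ)/def2-SVP in the gas phase, in free energy (harmonic, 1 M), above the separated molecules. The same change, applied to the Grimme treatment, brings a barrier of 36.2 kcal/mol at ωB97M-V/def2-TZVP//B3LYP-D3(BJ)/def2-SVP in the gas phase, in free energy (low modes after Grimme, 1 M), above the separated molecules.

One question remains open: must the count start from the separated molecules at all? The two partners also form a complex, and from there the calculation has a barrier of 36.4 kcal/mol at ωB97M-V/def2-TZVP//B3LYP-D3(BJ)/def2-SVP in the gas phase, in electronic energy, above the complex of the two partners. The same complex as zero yields a barrier of 33.3 kcal/mol at ωB97M-V/def2-TZVP//B3LYP-D3(BJ)/def2-SVP in the gas phase, in free energy (harmonic, 1 atm), above the complex of the two partners.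

How far apart do the two zeros lie at the level of the geometries? Counted from the complex of the two partners the barrier in electronic energy at B3LYP-D3(BJ)/def2-SVP in the gas phase is 12.5 kcal/mol higher than counted from the separated molecules. The depth of the complex is no sharp number here: in a double-zeta basis close partners borrow each other's basis functions, and that lowers both the complex and the transition state by a few kcal/mol against the separated molecules.

Where does the step lead? The step shows a 6.9 kcal/mol reaction energy at B3LYP-D3(BJ)/def2-SVP in the gas phase, in electronic energy, between the minima at the two ends of the path. It also has a 4.0 kcal/mol reaction energy at ωB97M-V/def2-TZVP//B3LYP-D3(BJ)/def2-SVP in the gas phase, in electronic energy, between the minima at the two ends of the path.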